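`C[c:5]1[cH:3][cH:9]c(=O)o[cH:4]1.C[C:1]#[C:8]C(F)(F)F`

Two bonds have to be made, C9-C8 and C4-C1, and nothing has to be broken outright, as this drawing of the reaction shows: `C[c:5]1[cH:3][cH:9]c(=O)o[cH:4]1.C[C:1]#[C:8]C(F)(F)F>>C[C:5]1=[CH:3][C@H:9]2C(=O)O[C@@H:4]1[C:1](C)=[C:8]2C(F)(F)F`. As drawn, from left to right, this step is a Diels-Alder reaction of a 2-pyrone with an alkyne. The pyrone is a six-membered ring of five carbons and one oxygen. Read round from the ring oxygen, the atoms are C4, C5, C3, C9 and then the unlabelled carbonyl carbon, which closes back onto that oxygen. C4 bears a hydrogen and is bonded directly to the ring oxygen. C5 carries a methyl group and no hydrogen. C3 bears a hydrogen. C9 also bears a hydrogen and is bonded to the carbonyl carbon. Written with alternating bonds, the ring has double bonds at C5-C4 and C9-C3, joined by the single bond C3-C5, so these four carbons make up the diene. The alkyne has the triple bond C8-C1. C1 carries a methyl group and C8 carries a trifluoromethyl group, so neither alkyne carbon bears a hydrogen.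

The labels fix how the ends pair up. C9-C8 forms between the diene end beside the carbonyl carbon and the alkyne carbon with the trifluoromethyl group. C4-C1 forms between the diene end beside the ring oxygen and the alkyne carbon with the methyl group. In the same step, C9-C3 and C5-C4 each drop to a single bond, C3-C5 rises to a double bond, and C8-C1 drops to a double bond. The carbonyl group and the ring oxygen keep their bonds as drawn.

What is new in the product is a six-membered carbon ring, made of C9, C3, C5, C4, C1 and C8, with the ester link now bridging C9 and C4. Each of these two carbons keeps its hydrogen, gains a bond to a former alkyne carbon, and is a stereocentre as drawn.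

B3LYP-D3(BJ)/def2-SVP for energies, geometries and harmonic frequencies alike, ideal gases at 298.15 K and 1 atm each; in this class two molecules meet at the saddle point, and barriers count from the separated molecules. A Gibbs free energy of activation adds to the electronic barrier the changes in zero-point energy, thermal enthalpy and, times minus the temperature, entropy. In electronic energy 17.5 kcal/mol, in free energy 30.7 kcal/mol: this reaction's correction comes to +13.2 kcal/mol. Two molecules become one unit at the saddle point, so free motion turns into vibration: the entropy term alone comes to +12.8 kcal/mol. 157 reactions counted for the class: a median correction of +13.5 kcal/mol, four in five between +12.4 kcal/mol and +14.8 kcal/mol; here it lies inside that range. A margin of 1.3 kcal/mol around the electronic barrier plus 13.5 kcal/mol took in at least four in five of these reactions: keep it for a further reaction. 17.5 kcal/mol plus 13.5 kcal/mol makes 31.0 kcal/mol; computed: 30.7 kcal/mol; the gap, 0.3 kcal/mol, lies inside the margin.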